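What sits on the reacting atoms? The reaction as drawn is `C/[N+:8]([CH2-:7])=[CH:1]/[C:9](C)=O.C/[CH:2]=[CH:6]\OC(F)(F)F>>C[N:8]1[CH2:7][C@@H:2](C)[C@@H:6](OC(F)(F)F)[C@@H:1]1[C:9](C)=O`. The dipole `C/[N+:8]([CH2-:7])=[CH:1]/[C:9](C)=O` has an acetyl group on C1, a methyl group on N8 and a bare methylene end at C7. The alkene `C/[CH:2]=[CH:6]\OC(F)(F)F` has a methyl group on C2 and the trifluoromethoxy group on C6. Its counterpart in the other member is `C/[CH:2]=[CH:6]\C(F)(F)F`, with the trifluoromethyl group on C6. Two bonds must form, C1-C6 and C7-C2. The one change therefore stands directly on an atom that gains a bond.

What should that change do? From these structures the forecaster expected the trifluoromethyl group to lower the empty orbital of the alkene and to make C2 the natural point of attack for C7. The forecaster reasoned that the lone pair of the trifluoromethoxy oxygen would push electron density back into the alkene. It thought that the empty orbital would be lowered less effectively there. It concluded that the trifluoromethyl member would have the lower barrier and guessed a figure for the gap.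

The setting, unless another is named: electronic energy, ωB97M-V/def2-TZVP//B3LYP-D3(BJ)/def2-SVP, the gas phase, with a barrier measured from the separated molecules. As to which member sits below the other, the blind forecast that the trifluoromethyl member would have the lower barrier holds: the barrier in electronic energy above the separated molecules at ωB97M-V/def2-TZVP//B3LYP-D3(BJ)/def2-SVP in the gas phase for the trifluoromethyl member, 2.2 kcal/mol, is lower than that for the trifluoromethoxy member, 6.9 kcal/mol. The blind forecast of 2.5 kcal/mol for the gap by which the trifluoromethyl member would lie below the other, both barriers taken in electronic energy above the separated molecules at ωB97M-V/def2-TZVP//B3LYP-D3(BJ)/def2-SVP in the gas phase, came out 2.2 kcal/mol too small. From one member to the other, the barrier in electronic energy above the separated molecules at ωB97M-V/def2-TZVP//B3LYP-D3(BJ)/def2-SVP in the gas phase of the trifluoromethoxy member lies 4.7 kcal/mol above that of the trifluoromethyl member. A second reading comes from the level of the geometries: the barrier in electronic energy above the separated molecules at B3LYP-D3(BJ)/def2-SVP in the gas phase for the trifluoromethoxy member, 1.7 kcal/mol, is higher than that for the trifluoromethyl member, -3.8 kcal/mol.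

What do the two transition states look like? Bond orders are Wiberg bond orders in the IAO basis and charges are IAO charges, at B3LYP-D3(BJ)/def2-SVP. The group stands on C6. The bond to ask about next is C1-C6. C1-C6 at the transition state of the trifluoromethyl member, 2.54 Å, is longer than that bond at the transition state of the trifluoromethoxy member, 2.50 Å. And how does that bond stand beside C7-C2 within each member? For the trifluoromethyl member, C1-C6 at the transition state of the trifluoromethyl member, 2.54 Å, is longer than C7-C2, 2.22 Å. For the trifluoromethoxy member, C1-C6 at the transition state of the trifluoromethoxy member, 2.50 Å, is longer than C7-C2, 2.19 Å. The transition state is early in both members.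

Where does each step end? The trifluoromethyl member comes to a reaction energy for the trifluoromethyl member of -58.7 kcal/mol in electronic energy between the separate, relaxed molecules of the two sides at ωB97M-V/def2-TZVP//B3LYP-D3(BJ)/def2-SVP in the gas phase. The trifluoromethoxy member comes to a reaction energy for the trifluoromethoxy member of -57.7 kcal/mol in electronic energy between the separate, relaxed molecules of the two sides at ωB97M-V/def2-TZVP//B3LYP-D3(BJ)/def2-SVP in the gas phase.

What about the charges on the reacting carbons? On the dipole's two ends, the two members are about the same in the charge on C1 and the charge on C7, all at the transition state. On the carbon that bears the group, the charge on C6 at the transition state of the trifluoromethyl member, -0.24 e, is more negative than that at the transition state of the trifluoromethoxy member, 0.00 e. At the alkene's other carbon, the charge on C2 at the transition state of the trifluoromethyl member, -0.12 e, is more positive than that at the transition state of the trifluoromethoxy member, -0.17 e.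

Does the charge on C2 go along with the barrier in this pair?

In this pair the lower barrier in electronic energy above the separated molecules at ωB97M-V/def2-TZVP//B3LYP-D3(BJ)/def2-SVP in the gas phase goes with the less negative charge on C2 at the transition state.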